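Two bonds have to be made in `[CH2:7]=[O+:9][O-:2].CC(=O)O[C:4]1=[CH:1]CCC1>>CC(=O)O[C@@:4]12CCC[C@@H:1]1[CH2:7][O:9][O:2]2`: C7-C1 and O2-C4. Both run between the two partners, each from an end of the dipole to one carbon of the alkene. C7-O9 drops to a single bond, and C1-C4 drops to a single bond. No atom is lost: all atoms of the two partners stand in the one product.

The dipole `[CH2:7]=[O+:9][O-:2]` is a chain of three atoms: C7 is a methylene carbon, O9 is the middle atom with the formal positive charge, and O2 is the terminal oxygen with the formal negative charge. C7 and O2 take up the new bonds, while O9 receives none. Its partner, `CC(=O)O[C:4]1=[CH:1]CCC1`, is a ring of five carbon atoms with one double bond. C4 carries the oxygen of the ester group and is bonded to no hydrogen, while C1 carries one hydrogen. Three atoms of the dipole and two of the alkene make up the new ring: C7, O9, O2, C4 and C1. In the product, O9 is bonded to both C7 and O2, C4 is bonded to two oxygen atoms, and C1 and C4 are shared between the new ring and the old one.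

The step drawn here, read from left to right, is a 1,3-dipolar cycloaddition of a carbonyl oxide to an alkene. The ring that holds the reacting double bond sits under the dipole's middle atom, and the group on that ring's reacting carbon points away from that atom.

The questions that remain are put to the energy and to the two forming bonds, along the path from the complex of the partners to that product. In what follows, the level is B3LYP-D3(BJ)/def2-SVP in the gas phase and the energies are given in electronic energy, unless something else is named; a barrier is counted from the complex of the two partners. Throughout, the charges are IAO charges and the bond orders are of Wiberg's kind, in the IAO basis.

Where does the transition state lie? The transition state comes at 18% of the stretch of the path in which the bonds change. The two forming bonds have made 14% of their change in bond order at the transition state, on average: by that measure (under 40% early, over 60% late) it is early; where it lies on the way, in per cent of the stretch, is another measure. How high does the energy stand at that saddle point? The calculation finds a 1.2 kcal/mol barrier in electronic energy above the complex of the two partners at B3LYP-D3(BJ)/def2-SVP in the gas phase and, beside it, a 2.3 kcal/mol barrier in electronic energy above the complex of the two partners at ωB97M-V/def2-TZVP//B3LYP-D3(BJ)/def2-SVP in the gas phase.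

How long are C7-C1 and O2-C4 on the far side of the transition state? 25% into the stretch of the path in which the bonds change, the electronic energy at B3LYP-D3(BJ)/def2-SVP in the gas phase stands at 0.9 kcal/mol above the complex of the two partners; C7-C1 is 2.34 Å long (bond order 0.27), O2-C4 is 2.40 Å long (0.18). Then, for C7-C1 and O2-C4, 75% into that stretch the energy stands at -32.1 kcal/mol; C7-C1 is 1.68 Å long (bond order 0.90), O2-C4 is 1.92 Å long (0.64).

The point at 75% of that stretch is not the path's end: its energy stands 28.6 kcal/mol above the minimum at the product end of the path. The calculation gives a reaction energy in electronic energy between the minima at the two ends of the path at B3LYP-D3(BJ)/def2-SVP in the gas phase that comes to -60.7 kcal/mol.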